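`CC(=O)[C:3]#[N+:4][O-:6].O=C/[CH:9]=[CH:1]/C(F)(F)F`

Two bonds have to be made here: C3-C1 forms and O6-C9 forms. Nothing is marked as breaking. The partners are `CC(=O)[C:3]#[N+:4][O-:6]`, where C3 is drawn triply bonded to N4 and N4 carries O6, and `O=C/[CH:9]=[CH:1]/C(F)(F)F`, where C9 and C1 share a double bond, with the aldehyde group on C9 and the trifluoromethyl group on C1. In the product `CC(=O)[C:3]1=[N:4][O:6][C@H:9](C=O)[C@H:1]1C(F)(F)F` the bond C3-N4 drops to a double bond and C1-C9 drops to a single bond. The drawn product holds a ring of five atoms: C3, N4, O6, C9 and C1. At the saddle point the reacting atoms likewise form a ring of five.

A sceptic asks at once what a barrier for this step means. From where is it counted, in which kind of energy, and on whose geometries? The convention has to come before any number: barriers are counted from the separated molecules; unless something else is named they are given in electronic energy, in the gas phase, at B3LYP-D3(BJ)/def2-SVP. The saddle point and the minima on both sides were optimised at that level, and every other level is a single point on those structures.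

How high is the climb at the geometry's own level? The calculation finds a 4.0 kcal/mol barrier in electronic energy above the separated molecules at B3LYP-D3(BJ)/def2-SVP in the gas phase. What does the step release there? The same structures yield a reaction energy in electronic energy between the separate, relaxed molecules of the two sides at B3LYP-D3(BJ)/def2-SVP in the gas phase that comes to -43.9 kcal/mol.

What remains when the dispersion term is taken away? Left standing is a 12.3 kcal/mol barrier in electronic energy above the separated molecules at B3LYP/def2-SVP//B3LYP-D3(BJ)/def2-SVP in the gas phase. As a difference, at B3LYP-D3(BJ)/def2-SVP, in electronic energy, the D3(BJ) dispersion term lowers the barrier, counted from the separated molecules, by 8.3 kcal/mol. The two sides are then separated by a reaction energy in electronic energy between the separate, relaxed molecules of the two sides at B3LYP/def2-SVP//B3LYP-D3(BJ)/def2-SVP in the gas phase that comes to -36.5 kcal/mol.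

Next question: what does another level with another basis set make of these structures? The single points come to a 12.7 kcal/mol barrier in electronic energy above the separated molecules at M06-2X/def2-TZVP//B3LYP-D3(BJ)/def2-SVP in the gas phase. Stated as a shift, set against B3LYP-D3(BJ)/def2-SVP, M06-2X/def2-TZVP//B3LYP-D3(BJ)/def2-SVP raises the barrier, counted from the separated molecules, by 8.7 kcal/mol, both in electronic energy in the gas phase. For the whole step this level has a reaction energy in electronic energy between the separate, relaxed molecules of the two sides at M06-2X/def2-TZVP//B3LYP-D3(BJ)/def2-SVP in the gas phase that comes to -47.2 kcal/mol.

One level is still to be asked. Its answer for the two sides is a reaction energy in electronic energy between the separate, relaxed molecules of the two sides at ωB97X-D/def2-TZVP//B3LYP-D3(BJ)/def2-SVP in the gas phase that comes to -44.8 kcal/mol. For the climb it returns a 12.6 kcal/mol barrier in electronic energy above the separated molecules at ωB97X-D/def2-TZVP//B3LYP-D3(BJ)/def2-SVP in the gas phase. Against the starting point, set against B3LYP-D3(BJ)/def2-SVP, ωB97X-D/def2-TZVP//B3LYP-D3(BJ)/def2-SVP raises the barrier, counted from the separated molecules, by 8.7 kcal/mol, both in electronic energy in the gas phase.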